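Starting structures of the first reaction: `CC(N)(C#N)[C:10](O)=[O:5]` and `[H][H]`. Starting structures of the second reaction: `C[C:2](O)=[O:1]` and `C/[CH:6]=[CH:3]/N`.

Take the first one and just read the atoms. The organic partner has a central carbon, unlabelled, that carries a methyl group, an amino group, a cyano group and a carboxylic acid group. C10 is the acid carbon. It holds a hydroxyl oxygen by a single bond and O5 by a double bond. The other partner is the hydrogen molecule, with Ha and Hb joined to each other and to nothing else.

Whole step as drawn: `CC(N)(C#N)[C:10](O)=[O:5].[H][H]>>CC(N)(C#N)[CH:10](O)[OH:5]`. C10-Hb forms, O5-Ha forms, Ha-Hb breaks, and C10-O5 drops to a single bond. Track the hydrogens: Hb ends up on C10 and Ha ends up on O5. Two atoms that began bonded to each other finish on neighbouring atoms. At the end C10 carries four single bonds, to the central carbon, to the hydroxyl oxygen it always had, to O5 and to Hb. O5 now sits in a new hydroxyl group. The acid carbon has turned into a carbon with two hydroxyl groups and a hydrogen. The methyl, amino and cyano groups stay on the central carbon on both sides of the arrow, untouched, and the product has no ring. At the saddle point the reacting atoms C10, O5, Ha and Hb form a ring of four atoms.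

Now the second reaction, whole: `C[C:2](O)=[O:1].C/[CH:6]=[CH:3]/N>>C[C:2]1(O)[O:1][CH:6](C)[CH:3]1N`. One partner is acetic acid. C2 is its acid carbon, with a methyl group and a hydroxyl group on it and O1 double-bonded to it. The other partner is a short alkene: C3 and C6 share a double bond, C6 carries a methyl group, C3 carries an amino group, and each of the two holds one hydrogen. C2-C3 forms, O1-C6 forms, C3-C6 drops to a single bond, and C2-O1 drops to a single bond. Nothing breaks here: every atom keeps the neighbours it began with and picks up a new one. Which end goes where? The amino-bearing carbon C3 ends up bonded to the acid carbon C2, and the methyl-bearing carbon C6 ends up bonded to O1. Walk the product ring: C2 to O1, O1 to C6, C6 to C3, C3 back to C2. That is a ring of four atoms, one oxygen and three carbons. In the product C2 still holds its methyl and hydroxyl groups, C6 its methyl group and C3 its amino group. At the saddle point the reacting atoms C2, O1, C6 and C3 form a ring of four atoms.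

Lay the drawings next to each other. In each reaction the site on the acid is the same pair of atoms: the acid carbon and its double-bonded oxygen. Each of those atoms picks up one new bond, the carbon-oxygen double bond drops to a single bond, and the hydroxyl group on the acid carbon stays put. The partners are where the drawings part ways. In the first reaction the partner comes apart: its atoms finish on different atoms of the acid, and the product is open. In the second reaction the partner stays whole: its alkene carbons remain bonded to each other, and the product is a ring. The new bonds differ as well, both going to hydrogen in the first reaction, and one carbon-carbon bond and one carbon-oxygen bond in the second. The acids differ too: the cyano group appears in the first reaction and nowhere in the second, and the amino group sits on the acid in the first reaction and on the alkene in the second.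

Side by side, one or more of the bonds that form or break in the first reaction end at a hydrogen atom, in the second reaction none does; both start from two molecules and end as one; the two are paired because their electronic barriers lie within 5.0 kcal/mol, their heavy atoms within three, they share no molecule and are not of one class.

In the first reaction's drawing the changing bonds to hydrogen sit on the acid carbon and its oxygen, and the alkene carbons of the second reaction keep the hydrogens they carry.

The level is ωB97M-V/def2-TZVP on geometries from B3LYP-D3(BJ)/def2-SVP in the gas phase throughout; each barrier is counted from the separated molecules. A frequency calculation at B3LYP-D3(BJ)/def2-SVP gives the zero-point and thermal terms; the temperature is 298.15 K.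

For the first reaction, in kcal/mol: 68.1 in electronic energy, 69.8 with zero-point energy, 67.9 as an enthalpy, 77.4 as a free energy (harmonic, 1 atm), 75.2 as a free energy (low modes after Grimme, 1 M). The second reaction's barrier in kcal/mol: electronic energy 64.6; with zero-point energy 65.1; enthalpy 64.2; free energy (harmonic, 1 atm) 78.2; free energy (low modes after Grimme, 1 M) 76.4.

From 1 atm to 1 M both free-energy barriers fall by 1.9 kcal/mol at 298.15 K (RT ln 24.46): in each reaction two molecules become one saddle point. What is left of the last step once the standard state is set aside, -0.3 in the first reaction and +0.1 kcal/mol in the second, is the low modes' treatment after Grimme.

In electronic energy the first reaction's barrier is the higher by 3.5 kcal/mol; in free energy (low modes after Grimme, 1 M) the second reaction's is, by 1.2 kcal/mol: the order has turned round. Zero-point energy gives +1.2, the step to enthalpy -1.0, the step to free energy -4.5 and the last step -0.4 kcal/mol to the first reaction's barrier less the second's; a plus raises the first reaction's barrier against the second's. Of the four steps the step to free energy moves the gap most; in 42 of every 100 pairs of this kind (a hydrogen at the changing bonds in one reaction alone; both from two molecules to one) chosen as this one is, computed alike, in which one step leads at all, the same step leads; the parts of the step to free energy and of zero-point energy have opposite signs. Going from enthalpy to free energy (harmonic, 1 atm) moves the second reaction's barrier by +14.0 and the first reaction's by +9.5 kcal/mol: the second reaction's step is the higher by 4.5 kcal/mol. The first reaction's step from enthalpy to free energy (harmonic, 1 atm), +9.5 kcal/mol, by its parts: +8.3 from translation, +0.9 from rotation, +0.3 kcal/mol from vibrations. The second reaction's step from enthalpy to free energy (harmonic, 1 atm), +14.0 kcal/mol, by its parts: +10.8 from translation, +5.8 from rotation, -2.6 kcal/mol from vibrations. From the motion of whole molecules (translation and rotation) come 7.4 kcal/mol between the two steps, and 2.9 kcal/mol of that is taken back by the vibrations; in 82 of 100 pairs of this kind in which this step leads the larger of the two differences comes from the motion of whole molecules. In this pair the two zero-point steps stand the other way round; in 67 of 100 pairs of this kind the zero-point step is the lower where a hydrogen is among the atoms whose bonds form or break; this share is counted over all pairs of the kind, and asks only which zero-point step is the lower.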